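The bonds to be made and broken can be read off the labelled reaction `Clc1cccc([C:6]#[CH:7])c1.C[S:1][OH:4]>>C[S@:1]([C:6](c1cccc(Cl)c1)=[CH2:7])=[O:4]`. As drawn, from left to right, this step is a syn addition of a sulfenic acid to an alkyne over five centres, giving the vinyl sulfoxide. Two bonds form, C7-H4 and C6-S1, and one breaks, O4-H4. The left side holds two molecules. One is an arylacetylene, a terminal alkyne on a benzene ring that carries chlorine meta to the alkyne: C6 is the internal alkyne carbon, bonded to the ring, and C7 is the terminal carbon, bearing one hydrogen. The other is methanesulfenic acid, in which S1 carries a methyl group and is singly bonded to O4, and O4 carries H4. The right side holds one molecule, the vinyl sulfoxide `[CH2:7]=[C:6](c1cccc(Cl)c1)[S@@:1](C)=[O:4]`. H4 passes from O4 to C7, and C7 becomes a methylene end with two hydrogens. S1 attaches to C6, the carbon that bears the aryl ring, and sulfur and ring share one alkene carbon. The C7-C6 triple bond of the alkyne is a double bond in the product. The sulfur-oxygen bond, single in the acid, is drawn double in the sulfoxide, where S1 bears the methyl group, oxygen and C6 and is drawn with a defined configuration. The energies are electronic, in the gas phase; one set of geometries, optimised at B3LYP-D3(BJ)/def2-SVP, serves both levels; reaction energies are differences between the separate, relaxed molecules of the two sides. This step's reaction energy is -27.0 kcal/mol at B3LYP-D3(BJ)/def2-SVP and -31.6 kcal/mol at ωB97M-V/def2-TZVP: the reaction energy shifts by -4.6 kcal/mol. Over 289 counted steps of this class, the shift has its median at -4.4 kcal/mol; -5.1 kcal/mol to -2.8 kcal/mol holds eight of ten; among those counted, this step lies inside that span. For a further step of this class, its reaction energy at B3LYP-D3(BJ)/def2-SVP less 4.4 kcal/mol stands for the one at ωB97M-V/def2-TZVP, with a margin of 1.6 kcal/mol, as far as that span reaches from the median; such a margin covers the move from one level to the other and says nothing of the error left at the second. On this step: -27.0 kcal/mol less 4.4 kcal/mol gives -31.4 kcal/mol; the value computed at ωB97M-V/def2-TZVP is -31.6 kcal/mol, 0.2 kcal/mol away, inside the margin.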